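The reaction as drawn is `C=CC[N:6]=[N+:1]=[N-:5].CC[C:4](C)=[CH2:9]>>C=CC[N:6]1[N:1]=[N:5][C@:4](C)(CC)[CH2:9]1`. Start with the azide. N6 carries the allyl group through that group's methylene carbon, N1 is the middle nitrogen with the formal plus charge, and N5 is the end nitrogen with the formal minus charge and no substituent. The carbon-carbon double bond of the allyl group carries no label and is drawn unchanged in the product. On the alkene, C9 is a methylene end with two hydrogens, while C4 carries a methyl group and an ethyl group. The two ends of that double bond differ on the page: one carbon has no carbon substituent, the other has two. The two ends of the azide differ as well: one nitrogen bears the allyl group, the other bears nothing.

The product shows how they pair up. N6-C9 forms, joining the allyl-bearing nitrogen to the methylene end, and N5-C4 forms, joining the unsubstituted nitrogen to the carbon with the methyl and ethyl groups. That makes two new bonds in one step, and the product is a five-membered ring of three nitrogens and two carbons, a triazoline. N6 now has three single bonds, to the allyl group, N1 and C9. N1-N5 is drawn as a double bond in both the azide and the product, and the formal charges are gone from the drawing. C4 now holds four different groups, methyl, ethyl, N5 and C9: it is a stereocentre in the product. How high is the barrier to this ring closure?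

Energies are electronic, at B3LYP-D3(BJ)/def2-SVP; the barrier is counted from the complex of the two partners; each number in a solvent rests on single points at the gas-phase geometries and is set against the gas phase; 0.5 kcal/mol or less counts as about the same. At the saddle point the reacting atoms N6, N1, N5, C4 and C9 form a ring of five atoms. The calculation finds a barrier of 19.0 kcal/mol in the gas phase for this addition. Acetonitrile raises the barrier by 0.8 kcal/mol in the conductor-like model and raises it by 0.1 kcal/mol in SMD: the second counts as about the same as in the gas phase. Toluene raises the barrier by 0.5 kcal/mol in the conductor-like model and lowers it by 0.4 kcal/mol in SMD: both count as about the same as in the gas phase. Acetonitrile and toluene leave the barrier about where the other does, 0.3 kcal/mol apart, both in the conductor-like model. By charge is meant the IAO charge. The labelled atoms are N6, N1 and N5 of the azide and C4 and C9 of the alkene: N6-C9 and N5-C4 form, and N6-N1 and C9-C4 drop to single bonds. The labelled atoms bear 0.33 e less charge, whatever its sign, at the transition state than at the reactant end of the path. In every 100 steps computed alike whose labelled atoms bear over 0.10 e less charge, signs aside, at the transition state, acetonitrile in the conductor-like model lowers the barrier in 31, raises it in 33 and leaves it about the same in 36: this step belongs to the 33 with the higher barrier; in SMD acetonitrile leaves this step's barrier about the same.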